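Look at the two molecules on the board, the azide `C[N:2]=[N+:1]=[N-:8]` and the alkyne `CC(=O)N(C)C[C:4]#[CH:9]`, and ask what sits on each reacting atom. N2 carries the methyl group. N1 stands in the middle of the azide chain with the formal plus charge, and N8 at the far end carries the formal minus charge and no group at all. On the alkyne, C9 bears a hydrogen, while C4 bears a methylene group that links it to the nitrogen of the amide. So each molecule has a substituted end and a bare end.

How can these ends meet? There are two ways, and in each of them two bonds form. One path joins N2 to C4 and N8 to C9: `C[N:2]=[N+:1]=[N-:8].CC(=O)N(C)C[C:4]#[CH:9]>>CC(=O)N(C)C[c:4]1[n:2](C)[n:1][n:8][cH:9]1`. Call it the substituted carbon at substituted nitrogen path. Its product, `CC(=O)N(C)C[c:4]1[cH:9][n:8][n:1][n:2]1C`, has the methyl-bearing ring nitrogen right beside the carbon with the amide arm. The other path joins N2 to C9 and N8 to C4: `C[N:2]=[N+:1]=[N-:8].CC(=O)N(C)C[C:4]#[CH:9]>>CC(=O)N(C)C[c:4]1[n:8][n:1][n:2](C)[cH:9]1`. Call it the substituted carbon at terminal nitrogen path. Its product is `CC(=O)N(C)Cc1cn(C)nn1`, with the methyl-bearing nitrogen beside the ring carbon that holds the hydrogen.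

What would you expect from the structures alone? The forecaster reasoned that the methylene spacer would leave C4 and C9 with only a small difference in polarity. The forecaster mistook N8 for the more nucleophilic end, which in this azide is the methyl-bearing N2, and so thought that N8 should seek the more electrophilic carbon, C4. The forecaster reasoned that the methyl group on N2 would come close to the amide arm on the substituted carbon at substituted nitrogen path. On the other path the methyl group should sit beside the small hydrogen on C9. The forecaster expected that the substituted carbon at terminal nitrogen path would have the lower barrier, and it guessed a size for the gap as well.

For the energies, unless something else is named, an energy here is an electronic energy at ωB97M-V/def2-TZVP on geometries from B3LYP-D3(BJ)/def2-SVP in the gas phase and a barrier is counted from the separated molecules. The blind forecast that the substituted carbon at terminal nitrogen path would have the lower barrier does not hold: the barrier in electronic energy above the separated molecules at ωB97M-V/def2-TZVP//B3LYP-D3(BJ)/def2-SVP in the gas phase on the substituted carbon at substituted nitrogen path, 16.7 kcal/mol, is lower than that on the substituted carbon at terminal nitrogen path, 17.9 kcal/mol. As for the size of the gap, the blind forecast of 1.5 kcal/mol for the gap by which the substituted carbon at terminal nitrogen path would lie below the other, both barriers taken in electronic energy above the separated molecules at ωB97M-V/def2-TZVP//B3LYP-D3(BJ)/def2-SVP in the gas phase, came out 2.7 kcal/mol too large.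

Now walk each path up to its transition state, where the reacting atoms form a ring of five atoms. A word on the scale you will read: charges are IAO charges and bond orders are Wiberg bond orders in the IAO basis, at B3LYP-D3(BJ)/def2-SVP. How far have the new bonds come? N2-C4 has covered 21% of the way to its product bond order at the transition state of the substituted carbon at substituted nitrogen path, and N8-C9 has covered 23% of the way to its product bond order. N8-C9 and N2-C4 are about equally far along at the transition state of the substituted carbon at substituted nitrogen path. Turn now to the other orientation. N2-C9 has covered 22% of the way to its product bond order at the transition state of the substituted carbon at terminal nitrogen path, and N8-C4 has covered 21% of the way to its product bond order. At the transition state of the substituted carbon at terminal nitrogen path, N2-C9 and N8-C4 are about equally far along. And where do these saddle points stand on the way from reactants to products? The transition state is early in both paths.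

Now put the two barriers side by side. Computed from the common zero, the barrier in electronic energy above the separated molecules at ωB97M-V/def2-TZVP//B3LYP-D3(BJ)/def2-SVP in the gas phase of the substituted carbon at substituted nitrogen path lies 1.2 kcal/mol below that of the substituted carbon at terminal nitrogen path. The substituted carbon at substituted nitrogen path is favoured over the substituted carbon at terminal nitrogen path, of the paths computed.

What sets the two transition states apart? Begin with the azide ends: the two paths are about the same in the charge on N2 and the charge on N8, all at the transition state. Then read the alkyne carbons, path by path. The substituted carbon at substituted nitrogen path shows -0.03 e on C4 at the transition state of the substituted carbon at substituted nitrogen path and -0.23 e on C9. The substituted carbon at terminal nitrogen path shows -0.06 e on C4 at the transition state of the substituted carbon at terminal nitrogen path and -0.20 e on C9.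

And what of the two products? The reaction energy in electronic energy between the separate, relaxed molecules of the two sides at ωB97M-V/def2-TZVP//B3LYP-D3(BJ)/def2-SVP in the gas phase on the substituted carbon at terminal nitrogen path, -79.4 kcal/mol, and that on the substituted carbon at substituted nitrogen path, -78.7 kcal/mol, are about the same. Last of all, the barrier in electronic energy above the separated molecules at B3LYP-D3(BJ)/def2-SVP in the gas phase on the substituted carbon at substituted nitrogen path, 10.1 kcal/mol, is lower than that on the substituted carbon at terminal nitrogen path, 12.4 kcal/mol.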